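Which number is "the barrier", when the same saddle point can be quoted in several ways?

Let us start from the structures. In `CCCC[S:6]C.C1CC1[CH2:9][Cl:7]>>CCCC[S@@+:6](C)[CH2:9]C1CC1.[Cl-:7]`, S6-C9 forms and C9-Cl7 breaks. As drawn, from left to right, this step is a bimolecular alkylation of a sulfide by an alkyl halide to a sulfonium salt. S6 carries a four-carbon chain and a methyl group, and C9 is a methylene carbon bonded to Cl7. The alkyl halide also holds a three-membered ring. Two neutral molecules go in, and a cation and an anion come out.

So your question splits into three. How high is the saddle point above the two separated molecules? How far does that figure move as we change the kind of energy? And where does the step lead?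

Before any figure, the convention: the level is ωB97M-V/def2-TZVP//B3LYP-D3(BJ)/ma-def2-SVP (with p functions on hydrogen) in a conductor-like polarizable continuum model of acetonitrile and the energies are given in electronic energy, unless something else is named; a barrier is counted from the separated molecules; the geometries were optimised in that medium too. For the plain electronic energy, the calculation finds a barrier in electronic energy above the separated molecules at ωB97M-V/def2-TZVP//B3LYP-D3(BJ)/ma-def2-SVP (with p functions on hydrogen) in a conductor-like polarizable continuum model of acetonitrile that comes to 19.4 kcal/mol. Keep that as the starting figure, and walk along the kinds of energy one at a time.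

Zero-point energy is the first term to bring in, and with it the step has a barrier in electronic energy with zero-point energy above the separated molecules at ωB97M-V/def2-TZVP//B3LYP-D3(BJ)/ma-def2-SVP (with p functions on hydrogen) in a conductor-like polarizable continuum model of acetonitrile that comes to 19.2 kcal/mol. Enthalpy is the next kind, where the computed step has a barrier in enthalpy above the separated molecules at ωB97M-V/def2-TZVP//B3LYP-D3(BJ)/ma-def2-SVP (with p functions on hydrogen) in a conductor-like polarizable continuum model of acetonitrile that comes to 19.6 kcal/mol. The free energy in its harmonic form brings a barrier in free energy (harmonic, 1 atm) above the separated molecules at ωB97M-V/def2-TZVP//B3LYP-D3(BJ)/ma-def2-SVP (with p functions on hydrogen) in a conductor-like polarizable continuum model of acetonitrile that comes to 29.5 kcal/mol. Counted as a shift, going from electronic energy to free energy (harmonic, 1 atm) at B3LYP-D3(BJ)/ma-def2-SVP (with p functions on hydrogen) in a conductor-like polarizable continuum model of acetonitrile raises the barrier, counted from the separated molecules, by 10.1 kcal/mol. The treatment of the low modes is the next choice, and the Grimme treatment brings a barrier in free energy (low modes after Grimme, 1 atm) above the separated molecules at ωB97M-V/def2-TZVP//B3LYP-D3(BJ)/ma-def2-SVP (with p functions on hydrogen) in a conductor-like polarizable continuum model of acetonitrile that comes to 31.2 kcal/mol.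

A standard state is the reference concentration or pressure at which each dissolved species is counted when its free energy is quoted. Moving the harmonic free energy to the other standard state brings a barrier in free energy (harmonic, 1 M) above the separated molecules at ωB97M-V/def2-TZVP//B3LYP-D3(BJ)/ma-def2-SVP (with p functions on hydrogen) in a conductor-like polarizable continuum model of acetonitrile that comes to 27.6 kcal/mol. With the low modes after Grimme as well, that standard state brings a barrier in free energy (low modes after Grimme, 1 M) above the separated molecules at ωB97M-V/def2-TZVP//B3LYP-D3(BJ)/ma-def2-SVP (with p functions on hydrogen) in a conductor-like polarizable continuum model of acetonitrile that comes to 29.3 kcal/mol.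

Now for where the step leads. The path closes with a -10.8 kcal/mol reaction energy in electronic energy between the minima at the two ends of the path at B3LYP-D3(BJ)/ma-def2-SVP (with p functions on hydrogen) in a conductor-like polarizable continuum model of acetonitrile. The same path shows a -7.1 kcal/mol reaction energy in electronic energy between the minima at the two ends of the path at ωB97M-V/def2-TZVP//B3LYP-D3(BJ)/ma-def2-SVP (with p functions on hydrogen) in a conductor-like polarizable continuum model of acetonitrile.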